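`CC(=O)OC[N+:8]([BH-:1](C)C)=[C:3](C)C`

Boron B1 holds two methyl groups and the hydrogen H1, and it carries a formal negative charge. Next to it stands N8, formally positive, bonded to B1, to a methylene group that leads through an oxygen atom to an acetyl group, and by a double bond to C3. C3 itself bears two methyl groups, and the atoms B1 and N8 separate it from H1. The reaction as drawn is `CC(=O)OC[N+:8]([BH-:1](C)C)=[C:3](C)C>>CC(=O)OC[N:8]([B:1](C)C)[CH:3](C)C`. H1 leaves B1 and arrives on C3: H1-C3 forms, B1-H1 breaks, and C3-N8 drops to a single bond in the same step. On the right, neither B1 nor N8 carries a formal charge.

As drawn, from left to right, this step is a hydride shift from boron to carbon in the Lewis adduct of a borane and an imine. The step starts from the Lewis adduct of the borane and the imine, and the B-N bond stays; the saddle point and the path are computed here for that adduct alone, in the gas phase.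

The saddle point and the minima on both sides were optimised at B3LYP-D3(BJ)/def2-SVP, and every other level named below is a single point on those structures. What barrier stands before H1 reaches C3, what reaction energy goes with the step, and how far do these numbers differ from level to level?

Unless the sentence names something else, read every energy as electronic energy at B3LYP-D3(BJ)/def2-SVP in the gas phase and every barrier as measured from the reactant at its lowest located minimum. To carry H1 across to C3, the calculation requires a barrier that comes to 22.7 kcal/mol above the reactant at its lowest located minimum, in electronic energy at B3LYP-D3(BJ)/def2-SVP in the gas phase. A single point with a second basis set comes next, with a barrier that comes to 22.4 kcal/mol above the reactant at its lowest located minimum, in electronic energy at B3LYP-D3(BJ)/def2-TZVP//B3LYP-D3(BJ)/def2-SVP in the gas phase. A different method enters with the following single point, which delivers a barrier that comes to 23.8 kcal/mol above the reactant at its lowest located minimum, in electronic energy at M06-2X/6-31G(d)//B3LYP-D3(BJ)/def2-SVP in the gas phase. Its partner with the second basis set delivers a barrier that comes to 22.9 kcal/mol above the reactant at its lowest located minimum, in electronic energy at M06-2X/def2-TZVP//B3LYP-D3(BJ)/def2-SVP in the gas phase. The remaining single point, with a third method, arrives at a barrier that comes to 21.5 kcal/mol above the reactant at its lowest located minimum, in electronic energy at PBE0-D3(BJ)/def2-SVP//B3LYP-D3(BJ)/def2-SVP in the gas phase.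

Now the reaction energies. With the former H1 on C3, and with B1 left holding its two methyl groups and N8, the step has a reaction energy of -32.4 kcal/mol between the reactant and the product, each at its lowest located minimum, in electronic energy at B3LYP-D3(BJ)/def2-SVP in the gas phase. The second basis set yields a reaction energy of -31.7 kcal/mol between the reactant and the product, each at its lowest located minimum, in electronic energy at B3LYP-D3(BJ)/def2-TZVP//B3LYP-D3(BJ)/def2-SVP in the gas phase. The different method brings a reaction energy of -32.9 kcal/mol between the reactant and the product, each at its lowest located minimum, in electronic energy at M06-2X/6-31G(d)//B3LYP-D3(BJ)/def2-SVP in the gas phase. Its partner with the second basis set brings a reaction energy of -33.2 kcal/mol between the reactant and the product, each at its lowest located minimum, in electronic energy at M06-2X/def2-TZVP//B3LYP-D3(BJ)/def2-SVP in the gas phase. The third method closes the series with a reaction energy of -33.4 kcal/mol between the reactant and the product, each at its lowest located minimum, in electronic energy at PBE0-D3(BJ)/def2-SVP//B3LYP-D3(BJ)/def2-SVP in the gas phase.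

How far does each single point stand from the barrier at the level of the optimisation? The levels keep their order here. To begin, set against B3LYP-D3(BJ)/def2-SVP, B3LYP-D3(BJ)/def2-TZVP//B3LYP-D3(BJ)/def2-SVP moves the barrier, counted from the reactant at its lowest located minimum, by 0.3 kcal/mol: the two values count as about the same; both barriers are in electronic energy in the gas phase. Next, set against B3LYP-D3(BJ)/def2-SVP, M06-2X/6-31G(d)//B3LYP-D3(BJ)/def2-SVP raises the barrier, counted from the reactant at its lowest located minimum, by 1.1 kcal/mol; both barriers are in electronic energy in the gas phase. Then, set against B3LYP-D3(BJ)/def2-SVP, M06-2X/def2-TZVP//B3LYP-D3(BJ)/def2-SVP moves the barrier, counted from the reactant at its lowest located minimum, by 0.2 kcal/mol: the two values count as about the same; both barriers are in electronic energy in the gas phase. Finally, set against B3LYP-D3(BJ)/def2-SVP, PBE0-D3(BJ)/def2-SVP//B3LYP-D3(BJ)/def2-SVP lowers the barrier, counted from the reactant at its lowest located minimum, by 1.2 kcal/mol; both barriers are in electronic energy in the gas phase.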